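How high is the barrier on each of the two ring-opening paths of `C[C:3]1=[CH:7][C:2](=O)[C@:6]1(C)[Si](C)(C)C`, and in what do their transition states differ?

The drawn reactant holds a four-membered ring with a ketone group in it. Within that ring C2 carries the ketone oxygen and is bonded to C6 and C7. C6 carries a methyl group and a trimethylsilyl group. C3 carries a methyl group and is bonded to C6 and, by a double bond, to C7, which bears one hydrogen.

Both paths change the same bonds. C2-C6 breaks, C7-C3 drops to a single bond, C2-C7 rises to a double bond and C3-C6 rises to a double bond. The ring thus opens to a chain that ends in a ketene group. The E-alkene path runs `C[Si](C)(C)[C@:6]1(C)[C:3](C)=[CH:7][C:2]1=O>>C[Si](C)(C)/[C:6](C)=[C:3](\C)[CH:7]=[C:2]=O`, and the Z-alkene path runs `C[Si](C)(C)[C@:6]1(C)[C:3](C)=[CH:7][C:2]1=O>>C[Si](C)(C)/[C:6](C)=[C:3](/C)[CH:7]=[C:2]=O`. The two products differ in which group from C6 stands cis to C7 across the new C3-C6 double bond: the methyl group in the E-alkene, the trimethylsilyl group in the Z-alkene.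

From these structures one would expect a ring opening in which the two groups on C6 turn in opposite senses. The forecaster reasoned that one group would have to turn inward and the other outward. The forecaster pictured the trimethylsilyl group turning inward on the Z-alkene path. The forecaster pictured the methyl group turning inward on the E-alkene path. The forecaster argued that an alkyl group turned inward would repel the electron-rich end of the breaking bond. The forecaster thought that an inward silyl group would accept density from the opening ring through the low-lying antibonding orbital of its silicon-carbon bond. Such a group should stabilise the transition state. The forecaster judged that this electronic effect would decide the choice. The forecaster expected that the Z-alkene path would have the lower barrier, and it guessed a size for the gap.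

The level is ωB97M-V/def2-TZVP//B3LYP-D3(BJ)/def2-SVP in the gas phase and the energies are given in electronic energy, unless something else is named; a barrier is counted from the reactant at its lowest located minimum. The blind forecast that the Z-alkene path would have the lower barrier holds: the barrier in electronic energy above the reactant at its lowest located minimum at ωB97M-V/def2-TZVP//B3LYP-D3(BJ)/def2-SVP in the gas phase on the Z-alkene path, 25.0 kcal/mol, is lower than that on the E-alkene path, 34.1 kcal/mol. On the size of the gap, the blind forecast of 3.0 kcal/mol for the gap by which the Z-alkene path would lie below the other, both barriers taken in electronic energy above the reactant at its lowest located minimum at ωB97M-V/def2-TZVP//B3LYP-D3(BJ)/def2-SVP in the gas phase, came out 6.1 kcal/mol too small.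

The Z-alkene path is favoured over the E-alkene path, of the paths computed. In numbers, the barrier in electronic energy above the reactant at its lowest located minimum at ωB97M-V/def2-TZVP//B3LYP-D3(BJ)/def2-SVP in the gas phase of the E-alkene path lies 9.1 kcal/mol above that of the Z-alkene path.

Attention now turns to the transition states and to the bond that breaks, C2-C6. The bond orders are of Wiberg's kind, in the IAO basis, at B3LYP-D3(BJ)/def2-SVP. C2-C6 stands at 60% of its change in bond order at the Z-alkene transition state, and the Z-alkene transition state is central. C2-C6 stands at 63% of its change in bond order at the E-alkene transition state, and the E-alkene transition state is late. Side by side, the share of its change in bond order that C2-C6 has made at the Z-alkene transition state, 60%, and that at the E-alkene transition state, 63%, are about the same.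

For the two products, the reaction energy in electronic energy between the separate, relaxed molecules of the two sides at ωB97M-V/def2-TZVP//B3LYP-D3(BJ)/def2-SVP in the gas phase on the Z-alkene path, 5.5 kcal/mol, and that on the E-alkene path, 5.2 kcal/mol, are about the same. Finally, the barrier in electronic energy above the reactant at its lowest located minimum at B3LYP-D3(BJ)/def2-SVP in the gas phase on the Z-alkene path, 22.3 kcal/mol, is lower than that on the E-alkene path, 30.7 kcal/mol.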